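Before any number is trusted, it pays to see what the drawing alone commits us to. One partner is `C/[N:8]=[O+:4]/[N-:7]C`: a chain of three heteroatoms in which O4 carries a formal positive charge, N7 a formal negative charge, and N8 is drawn with a double bond to O4. Each of the two nitrogens bears one methyl group. The other partner is `C[NH:5]C`, an amine nitrogen N5 with two methyl groups and the single hydrogen H5. The product is `C[NH:8][O:4][N:7](C)[N:5](C)C`, an open chain.

Comparing the two sides atom by atom, N7-N5 forms and N8-H5 forms, while N5-H5 breaks. N5 thus ends up bonded to one end of the three-atom chain, and its hydrogen ends up on the other end.

What has to be known? How do the atoms stand at a point near the reactant end of the path, and what is the energy there? How high is the barrier? Does the hydrogen leave N5 as it arrives at N8, or are these two separate events? And where do the bonds and the energy stand at the product end?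

Two conventions must be fixed, or the numbers mean nothing. On energies: unless something else is named, an energy here is an electronic energy at B3LYP-D3(BJ)/def2-SVP in the gas phase, and a barrier is counted from the complex of the two partners. On the electronic measures: the charges are IAO charges and the bond orders are of Wiberg's kind, in the IAO basis.

Now the reactant side of the path. The things to look at are the distance between N7 and N5, the distance of H5 from N8, and the grip that N5 has on H5. In the calculation, 24% into the stretch of the path in which the bonds change, the electronic energy at B3LYP-D3(BJ)/def2-SVP in the gas phase stands at 9.7 kcal/mol above the complex of the two partners; N7-N5 is 2.23 Å long (bond order 0.19), N8-H5 is 1.85 Å long (0.10), N5-H5 is 1.03 Å long (0.81).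

The next thing a sceptic wants is the height of the top. The path's own level gives a barrier in electronic energy above the complex of the two partners at B3LYP-D3(BJ)/def2-SVP in the gas phase that comes to 16.2 kcal/mol. One functional is one opinion, and a second is at hand on the same geometries: a barrier in electronic energy above the complex of the two partners at ωB97M-V/def2-TZVP//B3LYP-D3(BJ)/def2-SVP in the gas phase that comes to 18.7 kcal/mol.

Where on the path is that top? The computed answer is that the transition state comes at 51% of the stretch of the path in which the bonds change.

Then the question of the hydrogen, which has one bond to give up and one to make. For this pair of bonds the analysis is clear: along the path N8-H5 and N5-H5 change together.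

What remains is the product end. Look there at the new nitrogen-nitrogen link, at H5 in its new place on N8, and at how distant H5 now is from N5. In the optimised path, 99% into the stretch of the path in which the bonds change, the electronic energy at B3LYP-D3(BJ)/def2-SVP in the gas phase stands at 23.5 kcal/mol below the complex of the two partners; N7-N5 is 1.42 Å long (bond order 1.01), N8-H5 is 1.03 Å long (0.85), N5-H5 is 1.96 Å long (0.06).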